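Student: How high is the barrier when `C/C(N)=C\C=C\O` closes to the four-membered ring of `C[C@@]1(N)C=C[C@H]1O`, and what does the transition state look like?

Tutor: Let me begin where a forecaster began who saw only the two structures and no number. The forecaster thought at once of a thermal ring closure of a four-carbon chain by its two ends. To follow that thought, read the chain in the labelled reaction, `C/[C:9](N)=[CH:7]\[CH:5]=[CH:2]\O>>C[C@:9]1(N)[C@H:2](O)[CH:5]=[CH:7]1`. It runs from C9 through C7 and C5 to C2. C9 carries the methyl group and the amino group, and C2 carries the hydroxyl group. In the product the new bond C9-C2 forms, and the four labelled carbons make up a ring of four atoms. In the drawn structures C9-C7 drops to a single bond. C2-C5 drops to a single bond as well. C7-C5 rises to a double bond.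

Now the reasoning toward the barrier. The forecaster reasoned that the closure trades two double bonds for one double bond and one single bond in a small ring. It reasoned that the conjugation of the open chain would be given up and would stay unrecovered. The step was therefore expected to cost energy, and its barrier was expected to be high. The forecaster thought that the amino and hydroxyl groups at the two ends should ease the twisting of the termini and take something off the barrier. It thought that the methyl and amino groups on one carbon would give part of that back.

Then the look of the transition state. The forecaster argued that a step costing energy should have a transition state close to the product in shape, with the ring already compact. The forming bond was expected to be longer than in the ring product but shorter than the separation of the ends in the open chain.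

Next, the calculation, starting with geometry. The saddle point shows C9-C2 measuring 2.14 Å at the transition state. On this length, the forecast of 2.15 Å for C9-C2 is 0.01 Å longer than the calculated value and counts as a hit. For reference, the closed ring has C9-C2 measuring 1.61 Å at the product end of the path.

For the energies a convention has to be fixed: the level is M06-2X/def2-TZVP//B3LYP-D3(BJ)/def2-SVP in the gas phase and the energies are given in electronic energy, unless something else is named; a barrier is counted from the minimum at the reactant end of the path. The calculation gives a barrier in electronic energy above the minimum at the reactant end of the path at M06-2X/def2-TZVP//B3LYP-D3(BJ)/def2-SVP in the gas phase that comes to 36.6 kcal/mol. On the barrier, the blind forecast of 40.0 kcal/mol for the barrier in electronic energy above the minimum at the reactant end of the path at M06-2X/def2-TZVP//B3LYP-D3(BJ)/def2-SVP in the gas phase lies 3.4 kcal/mol over the calculated value. The calculation also gives a reaction energy in electronic energy between the minima at the two ends of the path at M06-2X/def2-TZVP//B3LYP-D3(BJ)/def2-SVP in the gas phase that comes to 14.9 kcal/mol.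

What remains is how far the bonds have come at the saddle point. A word on definitions: bond orders are Wiberg bond orders in the IAO basis and charges are IAO charges, at B3LYP-D3(BJ)/def2-SVP. The calculation gives C9-C2 with a bond order of 0.45 at the transition state, and C9-C2 has made 47% of its change in bond order. Around the ring it gives C9-C7 with a bond order of 1.22, C7-C5 with a bond order of 1.61 and C2-C5 with a bond order of 1.28. The path runs in one stage. On the position of the transition state along the path, the blind forecast that the transition state would be late does not hold: the saddle point is central.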